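In `O=c1o[cH:1][cH:3][cH:6][cH:8]1.CN(C)/[CH:5]=[CH:9]/C#N>>CN(C)[C@H:5]1[C@H:8]2C(=O)O[C@H:1]([CH:3]=[CH:6]2)[C@@H:9]1C#N`, the ring oxygen of the pyrone is bonded to C1 and the ring carbonyl carbon to C8, while the alkene carries a dimethylamino group on C5 and a cyano group on C9. The step drawn here, read from left to right, is a Diels-Alder reaction of a 2-pyrone with an alkene. On the left stands the pyrone `O=c1[cH:8][cH:6][cH:3][cH:1]o1`, a six-membered ring of five carbons and one oxygen, with a carbonyl oxygen outside the ring on the carbon between the ring oxygen and C8. Beside it stands the alkene `CN(C)/[CH:5]=[CH:9]/C#N`, drawn with the dimethylamino and cyano groups trans across C5-C9, and each alkene carbon carries one hydrogen. On the right stands a single molecule, the bridged bicyclic lactone `CN(C)[C@@H:5]1[C@@H:9](C#N)[C@H:1]2[CH:3]=[CH:6][C@@H:8]1C(=O)O2`. C8-C5 and C1-C9 are the two new bonds. C5-C9 drops to a single bond, as do C3-C1 and C8-C6, and C6-C3 rises to a double bond. In the product, C1, C3, C6, C8, C5 and C9 make up a six-membered carbon ring, and the carbonyl carbon and the ring oxygen bridge C8 and C1. The dimethylamino group stands on C5 and the cyano group on C9, next to the bridgehead carbons C8 and C1, and the product is drawn with defined configuration at C1, C5, C8 and C9. Both levels are run on one set of geometries, from B3LYP-D3(BJ)/def2-SVP; a reaction energy is the difference between the separate, relaxed molecules of the two sides; the energies are electronic, in the gas phase. The reaction energy of this step is -9.4 kcal/mol at B3LYP-D3(BJ)/def2-SVP, -3.3 kcal/mol at B3LYP-D3(BJ)/def2-TZVP; the shift is +6.1 kcal/mol. Among the 317 steps counted for this class, the same change of level shifts the reaction energy by +7.0 kcal/mol in the median, by +6.2 kcal/mol to +8.4 kcal/mol in eight of ten; this step is among those counted and lies under that span. On a further step of the class, the reaction energy at B3LYP-D3(BJ)/def2-TZVP is estimated as the one at B3LYP-D3(BJ)/def2-SVP plus 7.0 kcal/mol; the margin is 1.4 kcal/mol (how far the span above reaches from its median); the margin tells how well the one level can stand in for the other in this class, not how accurate either is. This step by the rule: -9.4 kcal/mol plus 7.0 kcal/mol comes to -2.4 kcal/mol; at B3LYP-D3(BJ)/def2-TZVP the calculation gives -3.3 kcal/mol, 0.9 kcal/mol away, inside the margin; a step beyond the span's end nearer the median can still lie inside the margin, which is the span's longer side. On the same geometries the more reliable ωB97M-V/def2-TZVP gives this step a reaction energy of -17.0 kcal/mol.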